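`C[C:3]#[N+:5][N-:9][C:7](c1ccccc1Cl)=[O:8]`

A methyl group sits on C3, the nitrile carbon of `C[C:3]#[N+:5][N-:9][C:7](c1ccccc1Cl)=[O:8]`, and a chlorophenyl ring sits on C7, the carbonyl carbon, with its chlorine on the ring position next to the one bonded to C7. Between these two carbons the chain runs through two nitrogens. C3 is triply bonded to N5, which carries a formal positive charge. N5 is singly bonded to N9, which carries a formal negative charge. N9 is singly bonded to C7, and C7 is doubly bonded to O8. The reactant is a nitrile imine with a methyl group on its carbon end and a chlorobenzoyl group on its nitrogen end, and the five atoms C3, N5, N9, C7 and O8 form an open chain with C3 and O8 at its two ends.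

The reaction joins these two ends: the new bond C3-O8 forms, and it is the one bond that forms. In the same step C3-N5 drops to a double bond, C7-O8 drops to a single bond, and N9-C7 rises to a double bond. No bond to the methyl group or to the chlorophenyl ring is among those that change. The whole change, with its labels, is `C[C:3]#[N+:5][N-:9][C:7](c1ccccc1Cl)=[O:8]>>C[c:3]1[n:5][n:9][c:7](-c2ccccc2Cl)[o:8]1`.

The product `C[c:3]1[n:5][n:9][c:7](-c2ccccc2Cl)[o:8]1` carries no formal charges. It is an oxadiazole, a five-membered ring of two carbons, two adjacent nitrogens and one oxygen. The methyl group stays on C3, now a ring carbon bonded to O8 and N5. The chlorophenyl ring stays on C7, now a ring carbon bonded to O8 and N9, and its chlorine keeps its position next to that link.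

A card of this reaction's class is counted over 36 reactions that we have computed ourselves, each with a path that joins its two ends; each is, as drawn, a ring closure of an N-acyl nitrile imine to a 1,3,4-oxadiazole; all of them start from a nitrile imine with a carbon-bound group on the nitrile carbon and an acyl, methoxycarbonyl, dimethylcarbamoyl or (methylthio)carbonyl group on the end nitrogen; of this reaction the same holds, and the card was counted without it. Energies are electronic energies at ωB97M-V/def2-TZVP//B3LYP-D3(BJ)/def2-SVP in the gas phase; a barrier counts from the minimum at the reactant end of the path. On the card the middle eight tenths of the barriers run from 4.8 kcal/mol to 5.7 kcal/mol, around a median of 5.1 kcal/mol: that median is the estimate for this reaction. How far such an estimate carries, the members show: left out in turn and given the median of the others, they are missed by 0.4 kcal/mol on the mean; for 100% of them the estimate lies within two kcal/mol. For this reaction the calculation gives a barrier of 4.5 kcal/mol. Against the card's middle eight tenths this barrier lies under the span's lower end. The estimate is 0.6 kcal/mol too high; this miss is about as large as the card's mean error, 0.4 kcal/mol. At the saddle point, C3-O8: between 2.28 Å and 2.31 Å in eight of ten of the card's reactions, 2.30 Å in their median, which is the estimate, 2.32 Å in the calculation, 0.02 Å apart. As judged by how far its bonds have changed, the saddle point is early.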